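`CC(=O)c1ccc(/[CH:9]=[CH:5]/[O:1][CH2:6][CH:3]=[CH2:2])cc1`

I look at the drawing first. C9 carries a benzene ring, and that ring has an acetyl group para to C9. C9 is double-bonded to C5. C5 holds O1. O1 is bonded to C6, and C6 to C3. C3 is double-bonded to C2, a methylene end. C2, C3 and C6 carry only hydrogens.

Here is the step as drawn: `CC(=O)c1ccc(/[CH:9]=[CH:5]/[O:1][CH2:6][CH:3]=[CH2:2])cc1>>CC(=O)c1ccc([C@@H:9]([CH2:2][CH:3]=[CH2:6])[CH:5]=[O:1])cc1`.

The step drawn here, read from left to right, is a Claisen-type [3,3]-sigmatropic rearrangement of an allyl vinyl or allyl aryl ether, sulfide or amine.

I commit to the bonds. C9-C2 forms. O1-C6 breaks. C5-O1 rises to a double bond and C9-C5 drops to a single bond. C6-C3 rises to a double bond and C3-C2 drops to a single bond. The product has an aldehyde at C5. The calculation has the six reacting atoms in a boat at the saddle point.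

What should the climb cost? The forecaster reasoned that a boat would pay a penalty against a chair. It thought nothing on the allyl side would change that penalty. The forecaster expected the aryl group on C9 to ease the climb through delocalization. The forecaster argued that the acetyl group would help slightly by accepting electron density at the benzylic carbon.

And the end of the step? The forecaster reasoned that the new carbon-oxygen double bond would outweigh the lost carbon-carbon double bond. It expected the lost conjugation of the enol ether and the aryl-vinyl unit to trim that gain.

Now I need an energy. From here on, the level is ωB97M-V/def2-TZVP//B3LYP-D3(BJ)/def2-SVP in the gas phase and the energies are given in electronic energy, unless something else is named; a barrier is counted from the reactant at its lowest located minimum.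

The calculation gives a barrier of 35.8 kcal/mol in electronic energy above the reactant at its lowest located minimum at ωB97M-V/def2-TZVP//B3LYP-D3(BJ)/def2-SVP in the gas phase.

The blind forecast of 31.0 kcal/mol for the barrier in electronic energy above the reactant at its lowest located minimum at ωB97M-V/def2-TZVP//B3LYP-D3(BJ)/def2-SVP in the gas phase was 4.8 kcal/mol too low.

That was the bare electronic energy. I go on through the other kinds, one at a time. Zero-point energy is the vibrational energy that a molecule keeps even at absolute zero. With it I reach a barrier of 34.0 kcal/mol in electronic energy with zero-point energy above the reactant at its lowest located minimum at ωB97M-V/def2-TZVP//B3LYP-D3(BJ)/def2-SVP in the gas phase. Enthalpy brings a barrier of 33.7 kcal/mol in enthalpy above the reactant at its lowest located minimum at ωB97M-V/def2-TZVP//B3LYP-D3(BJ)/def2-SVP in the gas phase. In free energy I find a barrier of 34.8 kcal/mol in free energy (harmonic, 1 atm) above the reactant at its lowest located minimum at ωB97M-V/def2-TZVP//B3LYP-D3(BJ)/def2-SVP in the gas phase. The low modes get their own treatment, and I write a barrier of 34.5 kcal/mol in free energy (low modes after Grimme, 1 atm) above the reactant at its lowest located minimum at ωB97M-V/def2-TZVP//B3LYP-D3(BJ)/def2-SVP in the gas phase. For the standard state I place a barrier of 34.8 kcal/mol in free energy (harmonic, 1 M) above the reactant at its lowest located minimum at ωB97M-V/def2-TZVP//B3LYP-D3(BJ)/def2-SVP in the gas phase beside a barrier of 34.5 kcal/mol in free energy (low modes after Grimme, 1 M) above the reactant at its lowest located minimum at ωB97M-V/def2-TZVP//B3LYP-D3(BJ)/def2-SVP in the gas phase.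

Where does the count start? The end of the path is a starting point too, and there I count a barrier of 35.8 kcal/mol in electronic energy above the minimum at the reactant end of the path at ωB97M-V/def2-TZVP//B3LYP-D3(BJ)/def2-SVP in the gas phase.

Now where the step leads. I note a -11.0 kcal/mol reaction energy in electronic energy between the minima at the two ends of the path at B3LYP-D3(BJ)/def2-SVP in the gas phase. I get a -14.2 kcal/mol reaction energy in electronic energy between the minima at the two ends of the path at ωB97M-V/def2-TZVP//B3LYP-D3(BJ)/def2-SVP in the gas phase. I also write down a -16.0 kcal/mol reaction energy in electronic energy between the separate, relaxed molecules of the two sides at ωB97M-V/def2-TZVP//B3LYP-D3(BJ)/def2-SVP in the gas phase.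

The blind forecast of -17.0 kcal/mol for the reaction energy in electronic energy between the separate, relaxed molecules of the two sides at ωB97M-V/def2-TZVP//B3LYP-D3(BJ)/def2-SVP in the gas phase was 1.0 kcal/mol too low, which counts as a hit.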